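`C[N+:1](=[CH2:6])[N-:9]C(=O)C(F)(F)F.C[CH:7]=[CH2:3]>>C[N:1]1[CH2:6][C@H:7](C)[CH2:3][N:9]1C(=O)C(F)(F)F`

`C[N+:1](=[CH2:6])[N-:9]C(=O)C(F)(F)F.CO[CH:7]=[CH2:3]>>CO[C@@H:7]1[CH2:6][N:1](C)[N:9](C(=O)C(F)(F)F)[CH2:3]1`

As drawn, from left to right, either reaction is a 1,3-dipolar cycloaddition of an azomethine imine to an alkene.

Both reactions share the azomethine imine `[CH2:6]=[N+:1](C)[N-:9]C(=O)C(F)(F)F`. In this molecule N1 bears a formal positive charge, a methyl group and a double bond to the methylene carbon C6. N1 is also bonded to N9, which bears a formal negative charge and a trifluoroacetyl group. The alkene of the methyl member is propene, `[CH2:3]=[CH:7]C`, and that of the methoxy member is methyl vinyl ether, `[CH2:3]=[CH:7]OC`. In each alkene, C7 is double-bonded to the terminal methylene carbon C3. In both reactions two bonds form, C6-C7 and N9-C3. C6-N1 drops to a single bond, and C7-C3 drops to a single bond. The one group that is changed stands on C7, an atom at which a new bond forms: a methyl group in the methyl member, and a methoxy group, attached through its oxygen, in the methoxy member. Each product is a saturated five-membered ring containing two adjacent nitrogen atoms. The ring runs N1, C6, C7, C3, N9 and back to N1. Neither N1 nor N9 carries a formal charge in the products, and C7 is a stereocentre bearing the changed group.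

At 1.0 kcal/mol or less a gap counts as too close to call; electronic energy and the level B3LYP-D3(BJ)/def2-SVP apply to every barrier here; one set of geometries, from the gas phase, serves both media; the zero of both barriers is the separated molecules. The barriers in the gas phase are 6.3 kcal/mol for the methyl member and 10.8 kcal/mol for the methoxy member, a gap of 4.5 kcal/mol with the methyl member as the lower. In a conductor-like polarizable continuum model of acetonitrile the calculation gives 8.9 kcal/mol for the methyl member and 14.4 kcal/mol for the methoxy member: the two lie 5.5 kcal/mol apart, and the methyl member has the lower barrier. Set against the gas phase, the conductor-like model of acetonitrile moves the methyl member's barrier by +2.6 kcal/mol and the methoxy member's by +3.6 kcal/mol; with its sign, as the methoxy member's barrier less the methyl member's, the gap reads +4.5 kcal/mol and then +5.5 kcal/mol: a move of 1.0 kcal/mol. With 105 pairs of 134 reactions of this class counted, a barrier's move has a median size of 4.1 kcal/mol, a gap's move one of 0.8 kcal/mol, and eight of ten gaps move by no more than 1.4 kcal/mol; 79 of the pairs have a gap that is called in the gas phase: in the conductor-like model of acetonitrile the order is kept in 64 of these, turned round in none and too close to call in 15; this pair is among those counted. If a further pair of this class is in question, the gap in the gas phase stands for the gap in the conductor-like model of acetonitrile, give or take 1.4 kcal/mol in eight cases of ten; against a gap's 0.8 kcal/mol, a barrier's own median move is 4.1 kcal/mol: twice as much or more; how true the continuum model is lies outside these numbers. For this pair the gap's move is 1.0 kcal/mol: within the 1.4 kcal/mol that covers eight cases of ten; the pair's order holds: the methyl member has the lower barrier in the gas phase and in the conductor-like model of acetonitrile.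

How often such an estimate holds was counted on some computed cases of the class; for further cases it may hold less often.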